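Two new bonds have to be made in `Br[c:3]1o[cH:8][cH:4][cH:2]1.F[B-](F)(F)/[O+]=C\[CH:1]=[CH:7]\C(F)(F)F>>F[B-](F)(F)/[O+]=C\[C@@H:1]1[C@@H:8]2O[C@@:3](Br)([CH:2]=[CH:4]2)[C@H:7]1C(F)(F)F`: C3-C7 and C8-C1. No atom leaves, and no bond is broken outright. The other changes are changes of bond order: C7-C1 drops to a single bond, C3-C2 and C4-C8 drop to single bonds, and C2-C4 rises to a double bond.

Where do these atoms sit? In the furan `Br[c:3]1[cH:2][cH:4][cH:8]o1`, C3 carries the bromine and C8 carries a hydrogen, and both are joined to the ring oxygen. C2 and C4 are the two other ring carbons, each with one hydrogen. Written with localised double bonds, the ring has C3-C2 and C4-C8 as its double bonds and C2-C4 as the single bond that links them.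

What does the other partner bring? In `F[B-](F)(F)/[O+]=C\[CH:1]=[CH:7]\C(F)(F)F`, an aldehyde oxygen is bound to a boron bearing three fluorines, with a formal plus charge on the oxygen and a formal minus charge on the boron. The aldehyde carbon is joined to C1, C1 is double-bonded to C7, and C7 carries the trifluoromethyl group.

Which end meets which? The brominated carbon C3 bonds to C7, the carbon with the trifluoromethyl group, and C8 bonds to C1, the carbon next to the aldehyde carbon. A carbocycle through C3, C7, C1, C8, C4 and C2 closes, and the furan oxygen stays on as a bridge from C3 to C8. C3 then has four neighbours: the bromine, the bridging oxygen, C2 and C7. The carbon-oxygen double bond at boron is drawn the same on both sides.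

What shape does the saddle point take? There the reacting atoms form a ring of six atoms, and the arrangement is exo, with the aldehyde carbonyl group s-trans to the C1-C7 double bond and with boron syn.

How high does this saddle point stand? No structure was relaxed in a solvent: each number there rests on single points at the gas-phase geometries and is set against the gas phase; energies are electronic, at B3LYP-D3(BJ)/def2-SVP, the barrier counted from the complex of the two partners; 0.5 kcal/mol or less counts as about the same.

For this exo saddle point the calculation finds a barrier of 13.4 kcal/mol in the gas phase. The conductor-like model lowers the barrier by 3.9 kcal/mol in acetonitrile and lowers it by 2.2 kcal/mol in toluene. SMD lowers the barrier by 4.4 kcal/mol in acetonitrile and lowers it by 2.3 kcal/mol in toluene. For each solvent the two continuum models, the conductor-like one and SMD, give barriers within 0.5 kcal/mol of each other.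

By charge is meant the IAO charge. The labelled atoms are, as drawn, the four furan carbons C2, C3, C4 and C8 and the two alkene carbons C1 and C7; at them C3-C7 and C8-C1 form, C7-C1, C3-C2 and C4-C8 drop to single bonds, and C2-C4 rises to a double bond. Signs aside, the labelled atoms bear 0.16 e more charge at the transition state than at the reactant end of the path. In every 100 steps computed alike whose labelled atoms bear over 0.10 e more charge, signs aside, at the transition state, acetonitrile in the conductor-like model lowers the barrier in 64, raises it in 16 and leaves it about the same in 20: this step belongs to the 64 with the lower barrier; in SMD acetonitrile lowers this step's barrier.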